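`C[C:9]#[N+:4][CH-:3][C:10]1=[C:1]([CH3:8])CCCC1`

A methyl group sits on C1 of a six-membered ring, and a second methyl group sits on the nitrile carbon C9, in the reaction as drawn: `C[C:9]#[N+:4][CH-:3][C:10]1=[C:1]([CH3:8])CCCC1>>C/[CH:9]=[N:4]/[CH:3]=[C:10]1/CCCC[C:1]1=[CH2:8]`.

The step drawn here, read from left to right, is a [1,6] shift of hydrogen from a methyl group, cis to the dipole on the far carbon of the vinyl group, to the nitrile carbon of a C-vinyl nitrile ylide, giving a 2-azatriene.

What is the molecule on the left? It is a nitrile ylide with two formal charges: plus on N4, minus on C3. C3 carries one hydrogen and joins the dipole to the ring through a single bond to C10. C10 shares the ring double bond with C1. The hydrogen that shifts is H8, one of the three on the methyl carbon C8. C9 bears no hydrogen and is triply bonded to N4.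

What is the molecule on the right? It is a neutral azatriene, with no formal charge on any atom. C9 now carries the former H8 as well as its methyl group, and it is doubly bonded to N4.

Which bonds are new and which are gone? H8-C9 forms and H8-C8 breaks. C8-C1 rises to a double bond, which makes C8 a methylene end on the ring. C10-C3 rises to a double bond as well. C1-C10 drops to a single bond, and the ring of the product has its two double bonds outside it, on neighbouring carbons.

Each reaction energy is the difference between the reactant and the product, each at its lowest located minimum: what the product side has, less what the reactant side has; everything here is at B3LYP-D3(BJ)/def2-SVP in the gas phase, the geometries and harmonic frequencies too; in this class one molecule becomes another; for the free energies every species is an ideal gas at 1 atm and 298.15 K; the entropy term is minus the temperature times the change of entropy, product side less reactant side, a plus sign for entropy lost.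

For this step the calculation gives a reaction energy of -19.7 kcal/mol in electronic energy and of -17.9 kcal/mol in free energy: its correction is +1.8 kcal/mol.

By itself the entropy term is +1.4 kcal/mol: no molecule is gained or lost, so almost none of the free motion becomes vibration, or vibration free motion; what is left of the correction, +0.4 kcal/mol, is zero-point energy and thermal enthalpy.

Class aside, over 17,607 computed steps in which one molecule becomes another, none larger than 26 non-hydrogen atoms, the median correction is +0.1 kcal/mol, four in five from -1.6 kcal/mol to +3.1 kcal/mol; for any such step of a class not counted here the rule by the count of molecules lets the electronic reaction energy stand as the estimate; margin 3.0 kcal/mol.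

In this class by itself 166 steps are counted: a median correction of +2.2 kcal/mol, with four in five from +1.3 kcal/mol to +3.2 kcal/mol; this step's own correction lies inside that range.

The class's own rule puts the reaction energy in free energy of a further step of the class at its electronic reaction energy plus 2.2 kcal/mol, margin 1.0 kcal/mol, the greatest distance from the median inside that range; at least four in five of the counted steps lie within it; what the margin covers is the correction's spread, not the error of a reaction energy.

Worked on this step, the rule by the count of molecules keeps -19.7 kcal/mol; the calculation has -17.9 kcal/mol; the two lie 1.8 kcal/mol apart, inside the count's margin of 3.0 kcal/mol.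

The class's rule yields -19.7 kcal/mol plus 2.2 kcal/mol, that is -17.5 kcal/mol, and leaves 0.4 kcal/mol to the computed -17.9 kcal/mol: inside the class's margin of 1.0 kcal/mol; the nearer estimate is the class's.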